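Start with the step as drawn, and read it with me: `[N-:7]=[N+:5]=[O:4].CCO[C:2]1=[CH:9]CCC1>>CCO[C@@:2]12CCC[C@@H:9]1[O:4][N:5]=[N:7]2`. What sits on the reacting atoms? C2 carries the ethoxy group, and C9 carries one hydrogen. The alkene lies in a five-membered carbon ring. In the other partner, N5 stands between the two ends, O4 and N7. N5 bears the formal positive charge and N7 the formal negative one.

The step drawn here, read from left to right, is a 1,3-dipolar cycloaddition of nitrous oxide to an alkene.

Which bonds change? Two bonds form, O4-C9 and N7-C2, and the ring at the transition state has five atoms. C9-C2 drops to a single bond. O4-N5 drops to a single bond too.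

What would you forecast from these structures alone? The forecaster reasoned that this dipole would be sluggish and reluctant to bend. It reasoned that the ethoxy group on C2 would make the alkene a good electron donor. The forecaster judged the pairing of N7 with C2 and O4 with C9 to be electronically unfavourable and expected it to cost some extra energy. The forecaster concluded that the barrier should still benefit from the electron-rich alkene. The forecaster reasoned that the two new sigma bonds would pay for the lost carbon-carbon pi bond and one nitrogen-oxygen pi bond. It expected the weak nitrogen-oxygen single bond and the lost conjugation of the enol ether to take back part of that gain. The forecaster expected a moderately exothermic step.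

Now to the calculation. Unless the sentence names something else, read every energy as electronic energy at ωB97M-V/def2-TZVP on geometries from B3LYP-D3(BJ)/def2-SVP in the gas phase and every barrier as measured from the separated molecules.

How high is the barrier, then? The calculation arrives at a 32.0 kcal/mol barrier above the separated molecules, in electronic energy at ωB97M-V/def2-TZVP//B3LYP-D3(BJ)/def2-SVP in the gas phase. The blind forecast of 28.0 kcal/mol for the barrier in electronic energy above the separated molecules at ωB97M-V/def2-TZVP//B3LYP-D3(BJ)/def2-SVP in the gas phase lies 4.0 kcal/mol under the calculated value.

You have just seen the bare electronic number, but what happens when you change the kind of energy? Next comes a 33.0 kcal/mol barrier above the separated molecules, in electronic energy with zero-point energy at ωB97M-V/def2-TZVP//B3LYP-D3(BJ)/def2-SVP in the gas phase. Then you reach a 32.0 kcal/mol barrier above the separated molecules, in enthalpy at ωB97M-V/def2-TZVP//B3LYP-D3(BJ)/def2-SVP in the gas phase.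

The free energy of activation is the difference in free energy between the transition state and the separated reactants, the quantity that enters a rate constant.

For this saddle point you get a 44.8 kcal/mol barrier above the separated molecules, in free energy (harmonic, 1 atm) at ωB97M-V/def2-TZVP//B3LYP-D3(BJ)/def2-SVP in the gas phase. At B3LYP-D3(BJ)/def2-SVP in the gas phase, free energy (harmonic, 1 atm) in place of electronic energy raises the barrier, counted from the separated molecules, by 12.8 kcal/mol. The treatment of the low modes comes next, with a 44.8 kcal/mol barrier above the separated molecules, in free energy (low modes after Grimme, 1 atm) at ωB97M-V/def2-TZVP//B3LYP-D3(BJ)/def2-SVP in the gas phase. The standard state brings a 42.9 kcal/mol barrier above the separated molecules, in free energy (harmonic, 1 M) at ωB97M-V/def2-TZVP//B3LYP-D3(BJ)/def2-SVP in the gas phase. With both changes in place, you read a 42.9 kcal/mol barrier above the separated molecules, in free energy (low modes after Grimme, 1 M) at ωB97M-V/def2-TZVP//B3LYP-D3(BJ)/def2-SVP in the gas phase.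

What if you keep the structures and change the level? One set of structures, the saddle point and the minima on both sides as optimised at B3LYP-D3(BJ)/def2-SVP, gives a barrier in electronic energy above the separated molecules in the gas phase of 25.7 kcal/mol at B3LYP-D3(BJ)/def2-SVP, 30.3 kcal/mol at M06-2X/6-311+G(d,p), 30.9 kcal/mol at ωB97X-D/def2-SVP and 32.0 kcal/mol at ωB97M-V/def2-TZVP. Set against B3LYP-D3(BJ)/def2-SVP, M06-2X/6-311+G(d,p)//B3LYP-D3(BJ)/def2-SVP raises the barrier, counted from the separated molecules, by 4.6 kcal/mol; both barriers are in electronic energy in the gas phase. Set against B3LYP-D3(BJ)/def2-SVP, ωB97X-D/def2-SVP//B3LYP-D3(BJ)/def2-SVP raises the barrier, counted from the separated molecules, by 5.2 kcal/mol; both barriers are in electronic energy in the gas phase.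

Where does the step lead? The path ends with a reaction energy of -11.3 kcal/mol between the minima at the two ends of the path, in electronic energy at ωB97M-V/def2-TZVP//B3LYP-D3(BJ)/def2-SVP in the gas phase. The same path shows a reaction energy of -4.7 kcal/mol between the minima at the two ends of the path, in electronic energy at B3LYP-D3(BJ)/def2-SVP in the gas phase. The two sides show a reaction energy of -14.5 kcal/mol between the separate, relaxed molecules of the two sides, in electronic energy at ωB97M-V/def2-TZVP//B3LYP-D3(BJ)/def2-SVP in the gas phase. The blind forecast of -14.0 kcal/mol for the reaction energy in electronic energy between the separate, relaxed molecules of the two sides at ωB97M-V/def2-TZVP//B3LYP-D3(BJ)/def2-SVP in the gas phase lies 0.5 kcal/mol over the calculated value and counts as a hit.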